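What can be read off the structures as drawn? The nitrone `C=C/[CH:8]=[N+:1](/C)[O-:3]` carries a vinyl group on C8 and a methyl on N1. The alkene `CS(=O)(=O)[C:4](C)=[CH2:2]` has a methylene end, C2, and a second carbon, C4, that bears a methyl and the methylsulfonyl group. The other member swaps that one group: its alkene `CC(=O)[C:4](C)=[CH2:2]` has acetyl on C4. In both members two bonds form, C8-C2 and O3-C4, as `C=C/[CH:8]=[N+:1](/C)[O-:3].CS(=O)(=O)[C:4](C)=[CH2:2]>>C=C[C@H:8]1[N:1](C)[O:3][C@:4](C)(S(C)(=O)=O)[CH2:2]1` draws it. The varied group stands on an atom that gains a bond, and C2, which gains one too, stands next to that atom.

What would one guess from these structures alone? The forecaster reasoned that the nitrone would act as the donor and the alkene as the acceptor. It reasoned that acetyl would be the stronger acceptor through its conjugation with the double bond. It argued that the tetrahedral methylsulfonyl group would stand in the way of O3 at a carbon already bearing a methyl. The forecaster expected the acetyl member to have the lower barrier, and it guessed a size for the gap.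

Here the level is ωB97M-V/def2-TZVP//B3LYP-D3(BJ)/def2-SVP in the gas phase, energies are told in electronic energy and a barrier is measured from the separated molecules, save where something else is named. The blind forecast that the acetyl member would have the lower barrier does not hold: the barrier in electronic energy above the separated molecules at ωB97M-V/def2-TZVP//B3LYP-D3(BJ)/def2-SVP in the gas phase for the methylsulfonyl member, 9.2 kcal/mol, is lower than that for the acetyl member, 10.4 kcal/mol. On the size of the difference, the blind forecast of 2.5 kcal/mol for the gap by which the acetyl member would lie below the other, both barriers taken in electronic energy above the separated molecules at ωB97M-V/def2-TZVP//B3LYP-D3(BJ)/def2-SVP in the gas phase, came out 3.7 kcal/mol too large. Read from one member to the other, the barrier in electronic energy above the separated molecules at ωB97M-V/def2-TZVP//B3LYP-D3(BJ)/def2-SVP in the gas phase of the methylsulfonyl member lies 1.2 kcal/mol below that of the acetyl member.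

What has to be known now is what each transition state looks like. The charges are IAO charges and the bond orders are of Wiberg's kind, in the IAO basis, at B3LYP-D3(BJ)/def2-SVP. The group stands on C4. The next bond to ask about is O3-C4: how far has it come? The share of its change in bond order that O3-C4 has made at the transition state of the acetyl member, 31%, is smaller than that at the transition state of the methylsulfonyl member, 37%. How do the two forming bonds of the acetyl member compare? At the transition state of the acetyl member, O3-C4 is less advanced than C8-C2. And what of C8-C2 and the nitrone atoms? The two members are about the same in the share of its change in bond order that C8-C2 has made, the charge on C8 and the charge on O3, all at the transition state.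

Does the charge on C4 differ between the members? The charge on C4 at the transition state of the methylsulfonyl member, -0.13 e, is more negative than that at the transition state of the acetyl member, 0.02 e. And on C2, the neighbour of that carbon? The charge on C2 at the transition state of the acetyl member, -0.28 e, is more positive than that at the transition state of the methylsulfonyl member, -0.31 e. Where along the path does each saddle point stand? The transition state is central in both members.

Where does the step end? The methylsulfonyl member closes to `C=C[C@@H]1C[C@@](C)(S(C)(=O)=O)ON1C`, the acetyl member to `C=C[C@H]1C[C@](C)(C(C)=O)ON1C`. The reaction energy in electronic energy between the separate, relaxed molecules of the two sides at ωB97M-V/def2-TZVP//B3LYP-D3(BJ)/def2-SVP in the gas phase for the methylsulfonyl member, -34.2 kcal/mol, is lower than that for the acetyl member, -30.9 kcal/mol.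

How far does the effect hang on the method behind the energies? The barrier in electronic energy above the separated molecules at B3LYP-D3(BJ)/def2-SVP in the gas phase for the methylsulfonyl member, 2.5 kcal/mol, is lower than that for the acetyl member, 5.1 kcal/mol.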